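Notes to self on this silyl case. The forecaster could see the two structures, the list of bonds that change, the level and the medium. It could see none of the calculated values: no energy, no distance, no bond order, no charge. The step as drawn is `Brc1ccc([C:5](=[O:1])/[CH:2]=[CH:9]\[O:8][SiH3:3])cc1>>Brc1ccc(/[C:5]([O:1][SiH3:3])=[CH:2]/[CH:9]=[O:8])cc1`.

The step drawn here, read from left to right, is a 1,5-shift of a silyl group between the two oxygens of a silyl enol ether of a 1,3-dicarbonyl compound.

Reading the drawing from left to right: the silyl group stands on O8, and O8 is joined to C9. O1 is the carbonyl oxygen on C5, and C5 also carries the ring with bromine para to it. On the right the silyl group stands on O1, and O8 has become the carbonyl oxygen on C9. So O1-Si3 forms and O8-Si3 breaks. In the backbone, C5-C2 and C9-O8 each rise to a double bond, while O1-C5 and C2-C9 each drop to a single bond.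

Now the forecaster's reasoning, kept short. The forecaster pictured silicon bound to both oxygens at once in a pentacoordinate transition state. It reasoned that the geometry drawn about C2-C9 would put O8 and O1 on the same side, ready to bracket the silicon. The forecaster judged the reaction close to thermoneutral, since a silyl enol ether and a ketone would go over into a silyl enol ether and an aldehyde. From that it concluded that the transition state should be central, with the two silicon-oxygen distances similar and each somewhat stretched past a normal single bond. The forecaster expected O1-Si3 to be slightly longer than O8-Si3, since it thought the product side would lie a little higher in energy, but that mistakenly runs the Hammond postulate backwards: a higher product points to a later transition state, with the forming bond the shorter of the two.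

The forecaster thought two things should bear on the barrier. Silicon with its three hydrogens should be small and should slip easily into extra coordination, which it reasoned should help. The forecaster reasoned that pyramidalising silicon should cost energy and that some conjugation should be lost with silicon bridging both oxygens. The forecaster concluded with one figure for the barrier and one length for each of the two bonds to silicon.

Now the calculation, one item at a time, starting with geometry.

For the bond that must break, the optimised structures give an O8-Si3 distance of 1.72 Å at the reactant end of the path. Next along the path comes an O8-Si3 distance of 1.90 Å at the transition state. The forecast of 2.00 Å for O8-Si3 was 0.10 Å too long, which counts as a hit.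

For the bond that must form, the saddle point has an O1-Si3 distance of 1.91 Å. The forecast of 2.05 Å for O1-Si3 was 0.14 Å too long, which counts as a hit. Then comes an O1-Si3 distance of 1.72 Å at the product end of the path.

On the overall form of the reaction coordinate, the path has a single stage.

Energy next. For everything in kcal/mol here, the level is ωB97M-V/def2-TZVP//B3LYP-D3(BJ)/def2-SVP in the gas phase and the energies are given in electronic energy, unless something else is named; a barrier is counted from the minimum at the reactant end of the path. The calculation puts the climb at a barrier of 5.8 kcal/mol in electronic energy above the minimum at the reactant end of the path at ωB97M-V/def2-TZVP//B3LYP-D3(BJ)/def2-SVP in the gas phase. The blind forecast of 20.0 kcal/mol for the barrier in electronic energy above the minimum at the reactant end of the path at ωB97M-V/def2-TZVP//B3LYP-D3(BJ)/def2-SVP in the gas phase was 14.2 kcal/mol too high.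

That leaves the bonding and the charges. For these, charges are IAO charges and bond orders are Wiberg bond orders in the IAO basis, at B3LYP-D3(BJ)/def2-SVP.

Silicon's two bonds show a bond order of 0.47 for O1-Si3 at the transition state and a bond order of 0.48 for O8-Si3. The backbone carries a bond order of 1.31 for C5-C2 and a bond order of 1.42 for C9-O8. Its other two bonds carry a bond order of 1.38 for O1-C5 and a bond order of 1.41 for C2-C9.

Charges, atom by atom. Silicon goes from a charge of 0.87 e on Si3 at the reactant end of the path to a charge of 0.85 e on Si3 at the transition state. The oxygen that starts with the silyl group goes from a charge of -0.51 e on O8 at the reactant end of the path to a charge of -0.45 e on O8 at the transition state. The other oxygen goes from a charge of -0.45 e on O1 at the reactant end of the path to a charge of -0.47 e on O1 at the transition state.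

Now how far the exchange at silicon has come. O1-Si3 has made 61% of its change in bond order, and O8-Si3 has made 40% of its change in bond order. The two forming and breaking bonds have made 50% of their change in bond order on average.

As to where the saddle point stands on the path, the blind forecast that the transition state would be central holds: this is a central transition state.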